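The question is which bonds change in the step `C[C:9]#[CH:3].COc1ccc([S:1][OH:4])cc1>>COc1ccc([S@@:1](/[CH:3]=[CH:9]/C)=[O:4])cc1`, and what its saddle point costs. The alkyne `[CH:3]#[C:9]C` has C3 as its terminal carbon, bearing one hydrogen, and C9 as its inner carbon, bearing a methyl group; C3 and C9 share the triple bond. The other molecule, `COc1ccc([S:1][OH:4])cc1`, is a sulfenic acid: S1 bears the para-methoxyphenyl ring and O4, and O4 bears H4. The step drawn here, read from left to right, is a syn addition of a sulfenic acid to an alkyne over five centres, giving the vinyl sulfoxide. Two bonds form and one breaks. O4-H4 breaks, and H4 is the hydrogen that the inner alkyne carbon takes up: C9-H4 forms. At the terminal alkyne carbon, C3-S1 forms. C9-C3 drops to a double bond. The sulfur-oxygen bond, single in the acid, is drawn double in the product `C/[CH:9]=[CH:3]/[S@@:1](=[O:4])c1ccc(OC)cc1`, where S1 also bears the ring and C3 and is drawn as a stereocentre. The new double bond carries S1 and one hydrogen on C3, H4 and the methyl group on C9, and it is drawn with S1 and H4 on the same side, S1 and the methyl group on opposite sides. In this class two molecules meet at the saddle point; level, geometries and harmonic frequencies: B3LYP-D3(BJ)/def2-SVP; ideal gases, 298.15 K, 1 atm each; barriers count from the separated molecules. To reach a free energy of activation the electronic barrier is corrected for zero-point energy, for thermal enthalpy and, through minus the temperature times its change, for entropy. For this step the calculation gives 10.9 kcal/mol in electronic energy and 20.7 kcal/mol in free energy: its correction is +9.8 kcal/mol. Taken alone the entropy term amounts to +11.7 kcal/mol; joining two freely moving molecules into one unit at the saddle point trades translation and rotation for vibration. In the 338 steps counted for this class the median correction is +10.7 kcal/mol, four in five from +9.4 kcal/mol to +12.2 kcal/mol; this step's correction lies inside that range. An estimate for a further step of the class: its electronic barrier and 10.7 kcal/mol on top, give or take 1.5 kcal/mol; at least four counted steps in five bear that out. This step's own sum, 21.6 kcal/mol, misses the computed 20.7 kcal/mol by 0.9 kcal/mol: inside the margin.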